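The groups around the reacting atoms can be read straight from the drawing of `COC(=O)C[N+:9](=[CH2:8])[O-:2].C[C:3](C(F)(F)F)=[CH2:6]>>COC(=O)C[N:9]1[CH2:8][CH2:6][C@@:3](C)(C(F)(F)F)[O:2]1`. In `[CH2:8]=[N+:9]([O-:2])CC(=O)OC`, N9 carries a formal positive charge and O2 a formal negative one; N9 is double-bonded to the methylene end C8 and bears a side chain that ends in a methyl ester. In `[CH2:6]=[C:3](C)C(F)(F)F`, the double bond joins the methylene end C6 to C3, and C3 bears a methyl group and a trifluoromethyl group.

As drawn, from left to right, this step is a 1,3-dipolar cycloaddition of a nitrone to an alkene.

As drawn, C8-C6 forms and O2-C3 forms, while C8-N9 and C6-C3 each drop to a single bond. The product `COC(=O)C[N:9]1[CH2:8][CH2:6][C@@:3](C)(C(F)(F)F)[O:2]1` holds a five-membered ring of N9, C8, C6, C3 and O2, with the ester side chain on N9 and both groups on C3.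

The saddle point of this step and the minima on both sides were optimised at B3LYP-D3(BJ)/def2-SVP, in the gas phase; every other level in this discussion is a single point on those geometries. At the saddle point the reacting atoms form a ring of five atoms, in the endo arrangement with methyl as the reference group. How high is this saddle point, and by how much does the number differ from level to level? What reaction energy belongs to each level?

Unless something else is named, barriers are counted from the separated molecules and given in electronic energy, in the gas phase, at B3LYP-D3(BJ)/def2-SVP. The calculation arrives at a 3.3 kcal/mol barrier above the separated molecules, in electronic energy at B3LYP-D3(BJ)/def2-SVP in the gas phase. Single points on the same set of geometries give a 12.3 kcal/mol barrier above the separated molecules, in electronic energy at B3LYP/6-31G(d)//B3LYP-D3(BJ)/def2-SVP in the gas phase, and then a 10.0 kcal/mol barrier above the separated molecules, in electronic energy at B3LYP-D3(BJ)/def2-TZVP//B3LYP-D3(BJ)/def2-SVP in the gas phase. The two levels next in line bring an 8.1 kcal/mol barrier above the separated molecules, in electronic energy at M06-2X/6-311+G(d,p)//B3LYP-D3(BJ)/def2-SVP in the gas phase and a 10.7 kcal/mol barrier above the separated molecules, in electronic energy at M06-2X/def2-TZVP//B3LYP-D3(BJ)/def2-SVP in the gas phase. Closing the series is a 10.0 kcal/mol barrier above the separated molecules, in electronic energy at ωB97M-V/def2-TZVP//B3LYP-D3(BJ)/def2-SVP in the gas phase.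

Now the reaction energies, in the same order of levels. The series starts from a reaction energy that comes to -37.6 kcal/mol between the separate, relaxed molecules of the two sides, in electronic energy at B3LYP-D3(BJ)/def2-SVP in the gas phase. The single points bring a reaction energy that comes to -31.7 kcal/mol between the separate, relaxed molecules of the two sides, in electronic energy at B3LYP/6-31G(d)//B3LYP-D3(BJ)/def2-SVP in the gas phase, then a reaction energy that comes to -28.3 kcal/mol between the separate, relaxed molecules of the two sides, in electronic energy at B3LYP-D3(BJ)/def2-TZVP//B3LYP-D3(BJ)/def2-SVP in the gas phase. With the remaining levels come a reaction energy that comes to -41.7 kcal/mol between the separate, relaxed molecules of the two sides, in electronic energy at M06-2X/6-311+G(d,p)//B3LYP-D3(BJ)/def2-SVP in the gas phase, a reaction energy that comes to -38.9 kcal/mol between the separate, relaxed molecules of the two sides, in electronic energy at M06-2X/def2-TZVP//B3LYP-D3(BJ)/def2-SVP in the gas phase and a reaction energy that comes to -39.9 kcal/mol between the separate, relaxed molecules of the two sides, in electronic energy at ωB97M-V/def2-TZVP//B3LYP-D3(BJ)/def2-SVP in the gas phase.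

How far does each single point stand from the barrier at the level of the optimisation? Take the first of them: in electronic energy in the gas phase, the change from B3LYP-D3(BJ)/def2-SVP to B3LYP/6-31G(d)//B3LYP-D3(BJ)/def2-SVP raises the barrier, counted from the separated molecules, by 9.0 kcal/mol. For the second, in electronic energy in the gas phase, the change from B3LYP-D3(BJ)/def2-SVP to B3LYP-D3(BJ)/def2-TZVP//B3LYP-D3(BJ)/def2-SVP raises the barrier, counted from the separated molecules, by 6.7 kcal/mol. Turning to the third, in electronic energy in the gas phase, the change from B3LYP-D3(BJ)/def2-SVP to M06-2X/6-311+G(d,p)//B3LYP-D3(BJ)/def2-SVP raises the barrier, counted from the separated molecules, by 4.8 kcal/mol. With the fourth, in electronic energy in the gas phase, the change from B3LYP-D3(BJ)/def2-SVP to M06-2X/def2-TZVP//B3LYP-D3(BJ)/def2-SVP raises the barrier, counted from the separated molecules, by 7.4 kcal/mol. Finally, in electronic energy in the gas phase, the change from B3LYP-D3(BJ)/def2-SVP to ωB97M-V/def2-TZVP//B3LYP-D3(BJ)/def2-SVP raises the barrier, counted from the separated molecules, by 6.7 kcal/mol.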